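`FC(F)(F)[C:2]#[N+:6][S-:8].CS[CH:5]=[CH2:9]`

The bonds to be made are C2-C5 and S8-C9, between the two partners of the reaction as drawn: `FC(F)(F)[C:2]#[N+:6][S-:8].CS[CH:5]=[CH2:9]>>CS[C@@H:5]1[C:2](C(F)(F)F)=[N:6][S:8][CH2:9]1`. As drawn, from left to right, this step is a 1,3-dipolar cycloaddition of a nitrile sulfide to an alkene. One partner, `FC(F)(F)[C:2]#[N+:6][S-:8]`, is a chain of three reacting atoms, C2, N6 and S8. C2 and N6 are joined by a triple bond, N6 carries a formal positive charge and S8 a formal negative charge, and the trifluoromethyl group stands on C2, which bears no hydrogen. The other partner, `[CH2:9]=[CH:5]SC`, is methyl vinyl sulfide. Its double bond joins C5 and C9; C5 bears one hydrogen and the methylthio group, and C9 is a methylene end with two hydrogens. The two ends of the chain meet the two ends of the double bond: C2 pairs with C5, the carbon that bears sulfur, and S8 pairs with the methylene carbon C9. With these two new bonds, C5-C9 drops to a single bond, and C2-N6 goes from the triple bond drawn in the reactant to the double bond drawn in the product. No bond breaks as drawn, and neither the trifluoromethyl group nor the methylthio group has a bond on the list of changes. The product, `CS[C@@H:5]1[C:2](C(F)(F)F)=[N:6][S:8][CH2:9]1`, is neutral and holds a new five-membered ring of C2, N6, S8, C9 and C5; it contains two sulfur atoms, S8 in the ring and the methylthio sulfur on it, and C5 is now a stereocentre. Electronic energies in the gas phase, barriers from the complex of the two partners; both levels on geometries from B3LYP-D3(BJ)/def2-SVP. Counted from the separated molecules this step's barrier at B3LYP-D3(BJ)/def2-SVP is 0.9 kcal/mol: the two first bind to a complex 8.5 kcal/mol below them, and it is from that complex that the climb to the saddle point starts; so the barriers here count from it. The depth of the complex is no sharp number here: in a double-zeta basis close partners borrow each other's basis functions, and that lowers both the complex and the transition state by a few kcal/mol against the separated molecules. This step's barrier is 9.4 kcal/mol at B3LYP-D3(BJ)/def2-SVP and 11.4 kcal/mol at ωB97M-V/def2-TZVP: it moves by +2.0 kcal/mol. For that change the class's median is +2.8 kcal/mol over 667 steps computed alike; eight of ten lie between +1.7 kcal/mol and +4.0 kcal/mol; this step lies inside that span. A next step of this class computed alike: its barrier at B3LYP-D3(BJ)/def2-SVP plus the class's median, give or take 1.2 kcal/mol, is what to expect at ωB97M-V/def2-TZVP: it held in eight of ten or more of these steps. For this step the sum is 12.2 kcal/mol and the barrier at ωB97M-V/def2-TZVP 11.4 kcal/mol: 0.8 kcal/mol apart, within the allowance; taken as it is, the barrier at B3LYP-D3(BJ)/def2-SVP misses that at ωB97M-V/def2-TZVP by 2.0 kcal/mol; this step is itself among the 667 steps counted.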